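Two bonds have to be made in `C1C[N+:5]([O-:8])=[CH:9]C1.C[C:3](C)=[CH:7]C(F)(F)F>>C[C:3]1(C)[C@@H:9]2CCC[N:5]2[O:8][C@H:7]1C(F)(F)F`: C9-C3 and O8-C7. On the way, C9-N5 drops to a single bond and C3-C7 drops to a single bond. As drawn, from left to right, this step is a 1,3-dipolar cycloaddition of a nitrone to an alkene. In `[O-:8][N+:5]1=[CH:9]CCC1`, C9 is the ring carbon double-bonded to N5, and O8 is the negatively charged oxygen on N5. In `C[C:3](C)=[CH:7]C(F)(F)F`, C3 carries two methyl groups and C7 carries the trifluoromethyl group. The product `C[C:3]1(C)[C@@H:9]2CCC[N:5]2[O:8][C@H:7]1C(F)(F)F` has a new ring of five atoms, C9, C3, C7, O8 and N5, fused to the old ring. The saddle point in question is the exo one, with the reacting atoms in a ring of five atoms.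

As someone who makes rings like this, I want to ask two plain things. How high is the climb to that saddle point? And when a colleague quotes "the barrier", which number is it, and how far does it move with the kind of energy and the method?

To have a starting point, the level is ωB97M-V/def2-TZVP//B3LYP-D3(BJ)/def2-SVP in the gas phase, the energies are given in electronic energy and a barrier is counted from the separated molecules, unless something else is named. The calculation gives a 14.9 kcal/mol barrier at ωB97M-V/def2-TZVP//B3LYP-D3(BJ)/def2-SVP in the gas phase, in electronic energy, above the separated molecules. Adding zero-point energy, the step shows a 16.6 kcal/mol barrier at ωB97M-V/def2-TZVP//B3LYP-D3(BJ)/def2-SVP in the gas phase, in electronic energy with zero-point energy, above the separated molecules. In enthalpy, the same saddle point stands at a 15.8 kcal/mol barrier at ωB97M-V/def2-TZVP//B3LYP-D3(BJ)/def2-SVP in the gas phase, in enthalpy, above the separated molecules. Free energy is the next kind, and here the step has a 30.9 kcal/mol barrier at ωB97M-V/def2-TZVP//B3LYP-D3(BJ)/def2-SVP in the gas phase, in free energy (harmonic, 1 atm), above the separated molecules. Swapping the treatment of the low modes brings a 31.1 kcal/mol barrier at ωB97M-V/def2-TZVP//B3LYP-D3(BJ)/def2-SVP in the gas phase, in free energy (low modes after Grimme, 1 atm), above the separated molecules.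

The standard state is the reference concentration at which every dissolved species is taken to stand when its free energy is quoted. Moved to that footing, the harmonic treatment shows a 29.0 kcal/mol barrier at ωB97M-V/def2-TZVP//B3LYP-D3(BJ)/def2-SVP in the gas phase, in free energy (harmonic, 1 M), above the separated molecules. The low-mode treatment on the same footing shows a 29.2 kcal/mol barrier at ωB97M-V/def2-TZVP//B3LYP-D3(BJ)/def2-SVP in the gas phase, in free energy (low modes after Grimme, 1 M), above the separated molecules.

Now keep the geometries and change the method. On the geometries optimised at B3LYP-D3(BJ)/def2-SVP, the saddle point's and those of the minima on both sides, the barrier in electronic energy above the separated molecules in the gas phase comes to 9.1 kcal/mol at B3LYP-D3(BJ)/def2-SVP, 9.8 kcal/mol at M06-2X/6-31G(d), 10.4 kcal/mol at ωB97X-D/def2-SVP and 14.9 kcal/mol at ωB97M-V/def2-TZVP. Set beside the geometry's own level, going from B3LYP-D3(BJ)/def2-SVP to M06-2X/6-31G(d)//B3LYP-D3(BJ)/def2-SVP, in electronic energy in the gas phase, moves the barrier, counted from the separated molecules, by 0.7 kcal/mol: the two values count as about the same. In the same comparison, going from B3LYP-D3(BJ)/def2-SVP to ωB97X-D/def2-SVP//B3LYP-D3(BJ)/def2-SVP, in electronic energy in the gas phase, raises the barrier, counted from the separated molecules, by 1.3 kcal/mol.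

The step closes with a reaction energy of -13.0 kcal/mol at B3LYP-D3(BJ)/def2-SVP in the gas phase, in electronic energy, between the minima at the two ends of the path. It also carries a reaction energy of -20.2 kcal/mol at ωB97M-V/def2-TZVP//B3LYP-D3(BJ)/def2-SVP in the gas phase, in electronic energy, between the minima at the two ends of the path.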